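In `C[c:6]1[n:3][n:7][n:5](-c2ccc(-c3ccco3)cc2)[n:8]1>>C[C:6]#[N+:8][N-:5]c1ccc(-c2ccco2)cc1.[N:3]#[N:7]`, the bonds that have to break are C6-N3 and N5-N7, and those whose order has to change are C6-N8 and N7-N3. As drawn, from left to right, this step is a loss of dinitrogen from a 2,5-disubstituted tetrazole to a nitrile imine. The reactant is a tetrazole, a five-membered ring of one carbon and four nitrogen atoms. Going round the ring from the carbon, the atoms run C6, N3, N7, N5, N8, and N8 is bonded back to C6. C6 carries a methyl group. N5 carries a benzene ring, and para to N5 that benzene ring carries a furan ring, attached through the furan carbon next to the oxygen. N3, N7 and N8 carry no substituent. The benzene and furan rings are drawn unchanged on both sides of the arrow, and neither holds a labelled atom. C6-N3 joins the ring carbon to one nitrogen, and N5-N7 joins the nitrogen bearing the aryl group to its ring neighbour. Cutting these two bonds divides the five-membered ring into two pieces: N3 and N7, bonded to each other, and the chain of C6, N8 and N5. No bond forms between atoms that are apart in the reactant. The pair N3 and N7 leaves as dinitrogen, with N7-N3 drawn as a triple bond. In the other product, C6-N8 is drawn as a triple bond, C6 keeps the methyl group, N8 bears a formal positive charge, and N5 bears a formal negative charge and keeps the aryl group. Counted from the minimum at the reactant end of the path: electronic energies, gas phase, geometries from B3LYP-D3(BJ)/def2-SVP throughout. From M06-2X/def2-TZVP to ωB97M-V/def2-TZVP this step's barrier goes from 45.5 kcal/mol to 46.9 kcal/mol: by +1.4 kcal/mol. That move has a median of +1.3 kcal/mol in its class (55 steps computed alike) and runs from +1.0 kcal/mol to +1.5 kcal/mol in eight of ten: this step lies inside that span. What to allow for on a next step of this class computed alike: 0.3 kcal/mol around the barrier at M06-2X/def2-TZVP with the class's median added, as in eight of ten or more of these steps. For this step too the sum came within the allowance: 46.8 kcal/mol, 0.1 kcal/mol from its barrier at ωB97M-V/def2-TZVP; with nothing added the two barriers lie 1.4 kcal/mol apart; this step is itself among the 55 steps counted.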